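`CCCc1ccc(-[c:3]2[n:1][s:7][c:2](=O)[o:5]2)s1`

On the ring carbon C3 sits a thiophene ring, joined through a carbon next to its sulfur, and the other carbon next to that sulfur carries a propyl chain; on C2 sits a carbonyl oxygen: `CCCc1ccc(-[c:3]2[n:1][s:7][c:2](=O)[o:5]2)s1>>CCCc1ccc([C:3]#[N+:1][S-:7])s1.O=[C:2]=[O:5]`. The step drawn here, read from left to right, is a loss of carbon dioxide from a 1,3,4-oxathiazol-2-one to a nitrile sulfide. The left side is one molecule built on a five-membered ring. Its ring atoms, in order, are C3, N1, S7, C2 and O5. The right side is two molecules. One is the nitrile sulfide, an open chain from the thiophene carbon through C3 and N1 to S7, with a formal positive charge on N1 and a formal negative charge on S7. The other is carbon dioxide, made up of C2, O5 and the carbonyl oxygen. Two bonds break, C3-O5 and S7-C2, and no pair of atoms gets a new bond. C2-O5 rises to a double bond, and C3-N1, a double bond in the ring as drawn, rises to a triple bond. A reaction energy is the difference between the separate, relaxed molecules of the two sides; the geometries come from B3LYP-D3(BJ)/def2-SVP and stay the same at both levels; all energies are electronic energies in the gas phase. From B3LYP/def2-SVP to B3LYP-D3(BJ)/def2-SVP this step's reaction energy goes from 8.5 kcal/mol to 13.3 kcal/mol: a shift of +4.8 kcal/mol. Among the 261 steps counted for this class, shifts run from +4.5 kcal/mol to +5.3 kcal/mol in eight cases of ten, with a median of +4.8 kcal/mol; this step, one of those counted, lies inside that span. For a further step of this class, its reaction energy at B3LYP/def2-SVP plus 4.8 kcal/mol stands for the one at B3LYP-D3(BJ)/def2-SVP, usually to within 0.5 kcal/mol, that span's farthest reach from its median; such a margin covers the move from one level to the other and says nothing of the error left at the second. Worked on this step, 8.5 kcal/mol plus 4.8 kcal/mol makes 13.3 kcal/mol: the value at B3LYP-D3(BJ)/def2-SVP, to the tenth.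

How often such an estimate holds was counted on some computed cases of the class; for further cases it may hold less often.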